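In `C[C@@H:4]1[C:3](=O)[CH:7]=[C:2]1c1cccc(C(F)(F)F)c1>>C/[CH:4]=[C:2](/c1cccc(C(F)(F)F)c1)[CH:7]=[C:3]=O`, C3-C4 breaks, C7-C2 drops to a single bond, C2-C4 rises to a double bond and C3-C7 rises to a double bond, while no pair of unbonded atoms becomes joined. The reactant is a four-membered all-carbon ring, with C2, C3, C4 and C7 as its atoms. C3 is a ketone carbon, bonded to C4 and C7 in the ring and double-bonded to an oxygen atom outside it. C7 carries one hydrogen and is joined to C2 by the ring's double bond. C2 carries an aryl group, a phenyl ring with a trifluoromethyl group meta to the point of attachment. C4, the one stereocentre of the molecule, is a saturated carbon carrying a methyl group and one hydrogen, and it stands between C2 and C3. The bond that breaks joins the carbonyl carbon to this saturated centre. The product is an open chain of the same four carbons, in the sequence C4, C2, C7, C3. C3 now bears two double bonds, one to C7 and one to oxygen: the chain ends in a ketene. C4 is now an alkene carbon, double-bonded to C2. This reaction's class has a card (a summary in numbers, counted over reactions of one class), which rests on 40 reactions of our own computing; each is, as drawn, an electrocyclic ring opening of a cyclobutenone to a vinylketene; they all start from a 4-methylcyclobutenone with a group at position 3; the card takes, of each reaction, the path that forms the new stereogenic double bond in the (E) form. At ωB97M-V/def2-TZVP//B3LYP-D3(BJ)/def2-SVP in the gas phase, all energies are electronic; a barrier counts from the minimum at the reactant end of the path. 31.4 kcal/mol is the card's median barrier, and 28.8 kcal/mol to 32.1 kcal/mol holds eight of ten of its barriers. On its own members, one left out at a time, the card's estimate errs by 1.0 kcal/mol on the mean and stays within two kcal/mol for 78% of them. Left out in its turn, this reaction is given 31.4 kcal/mol. The barrier that the calculation finds for this reaction is 31.2 kcal/mol. Among the card's barriers this one lies inside the span that holds eight of ten. The estimate stands 0.2 kcal/mol too high, which is smaller than the 1.0 kcal/mol that the card errs by on the mean. At the saddle point, for C3-C4 the card's middle eight tenths run from 2.09 Å to 2.14 Å, the card's estimate is 2.11 Å, the calculated length 2.11 Å.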